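Which bonds change in `C[C@@H:5](c1ncco1)[OH:3].CC(C)[CH:6]=[O:8]>>C[C:5](c1ncco1)=[O:3].CC(C)[CH2:6][OH:8]`, and what can be said about the barrier of this step?

Two bonds have to be made, H5-C6 and H3-O8, and two have to be broken, H5-C5 and O3-H3. As drawn, from left to right, this step is an uncatalysed transfer of two hydrogens from an alcohol to a carbonyl group.

Start with the alcohol, `C[C@@H:5](c1ncco1)[OH:3]`. C5 is its stereocentre and carries four groups: a methyl group, the oxygen O3 with its hydrogen H3, the hydrogen H5, and an oxazole ring. That ring has five atoms, and C5 is joined to the ring carbon that stands between the ring nitrogen and the ring oxygen. The two hydrogens that leave sit on neighbouring atoms: H5 on carbon C5, H3 on oxygen O3.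

Now the aldehyde, `CC(C)[CH:6]=[O:8]`. Its C6 bears one hydrogen, an isopropyl group and the double bond to O8. Each end of that double bond takes up one hydrogen: H5 goes to carbon C6, and H3 goes to oxygen O8. The hydrogen from carbon stays on carbon, and the hydrogen from oxygen stays on oxygen. C6-O8 drops to a single bond, and C5-O3 rises to a double bond. None of the bonds of the oxazole ring changes.

The products are the ketone `C[C:5](=[O:3])c1ncco1`, in which C5 bears the double bond to O3 and is no longer a stereocentre, and isobutyl alcohol `CC(C)[CH2:6][OH:8]`, in which C6 bears the former H5 and O8 bears the former H3.

The geometries come from B3LYP-D3(BJ)/def2-SVP; the barriers, electronic energies in the gas phase, count from the separated molecules. +1.0 kcal/mol: by so much this step's barrier moves from M06-2X/def2-TZVP, 27.1 kcal/mol, to ωB97M-V/def2-TZVP, 28.1 kcal/mol. For that change the class's median is +1.3 kcal/mol over 92 steps computed alike; eight of ten lie between +0.9 kcal/mol and +1.6 kcal/mol; this step lies inside that span. The barrier at M06-2X/def2-TZVP with the class's median added came within 0.4 kcal/mol of the barrier at ωB97M-V/def2-TZVP in eight of ten or more of these steps: allow for as much on a next step of the class. This step's own sum, 28.4 kcal/mol, misses its barrier at ωB97M-V/def2-TZVP by 0.3 kcal/mol: within the allowance; without the median added the miss is 1.0 kcal/mol; this step is itself among the 92 steps counted.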